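A: In `COC(OC)[CH2:6][C:8][O:2]C>>COC(OC)/[CH:6]=[CH:8]\[O:2]C`, the bond H6-C8 has to be made and the bond H6-C6 has to be broken.

B: What else changes in the drawing?

A: C6-C8 rises to a double bond. On the left, C8 has two neighbours, C6 and O2, while C6 carries H6, a second hydrogen and the carbon with the two methoxy groups. On the right, C8 carries the former H6 as well as O2 and C6, and C6 keeps its other hydrogen and that same carbon.

A: The step drawn here, read from left to right, is a 1,2-shift of hydrogen in a singlet carbene.

B: Where do the structures come from?

A: The saddle point and the minima on both sides were optimised at B3LYP-D3(BJ)/def2-SVP. Every other level here is a single point on those structures.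

B: Then two questions stand open. How high is the saddle point above the reactant at that level? And how far does the number differ at each of the other levels?

A: For the energies, unless the sentence names something else, read every energy as electronic energy at B3LYP-D3(BJ)/def2-SVP in the gas phase and every barrier as measured from the reactant at its lowest located minimum.

B: Give me the shifts before the barriers themselves, one level at a time. Begin with B3LYP/def2-SVP.

A: Going from B3LYP-D3(BJ)/def2-SVP to B3LYP/def2-SVP//B3LYP-D3(BJ)/def2-SVP, in electronic energy in the gas phase, moves the barrier, counted from the reactant at its lowest located minimum, by 0.5 kcal/mol: the two values count as about the same.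

B: Now the other basis set under that name, B3LYP/6-31G(d).

A: Going from B3LYP-D3(BJ)/def2-SVP to B3LYP/6-31G(d)//B3LYP-D3(BJ)/def2-SVP, in electronic energy in the gas phase, raises the barrier, counted from the reactant at its lowest located minimum, by 3.1 kcal/mol (this shift includes the effect of dropping the dispersion correction).

B: On to the next name, with M06-2X/6-31G(d).

A: Going from B3LYP-D3(BJ)/def2-SVP to M06-2X/6-31G(d)//B3LYP-D3(BJ)/def2-SVP, in electronic energy in the gas phase, raises the barrier, counted from the reactant at its lowest located minimum, by 2.1 kcal/mol.

B: And the same name with the other basis set, M06-2X/6-311+G(d,p)?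

A: Going from B3LYP-D3(BJ)/def2-SVP to M06-2X/6-311+G(d,p)//B3LYP-D3(BJ)/def2-SVP, in electronic energy in the gas phase, moves the barrier, counted from the reactant at its lowest located minimum, by 0.9 kcal/mol: the two values count as about the same.

B: That leaves ωB97X-D/6-311+G(d,p).

A: Going from B3LYP-D3(BJ)/def2-SVP to ωB97X-D/6-311+G(d,p)//B3LYP-D3(BJ)/def2-SVP, in electronic energy in the gas phase, raises the barrier, counted from the reactant at its lowest located minimum, by 1.1 kcal/mol.

B: Now the barriers, in that order, starting from the level of the structures.

A: For the passage of the hydrogen between the two carbons, the calculation has a barrier of 24.6 kcal/mol at B3LYP-D3(BJ)/def2-SVP in the gas phase, in electronic energy, above the reactant at its lowest located minimum. Next comes a barrier of 25.1 kcal/mol at B3LYP/def2-SVP//B3LYP-D3(BJ)/def2-SVP in the gas phase, in electronic energy, above the reactant at its lowest located minimum. Beside it stands a barrier of 27.7 kcal/mol at B3LYP/6-31G(d)//B3LYP-D3(BJ)/def2-SVP in the gas phase, in electronic energy, above the reactant at its lowest located minimum.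

B: And the remaining three levels?

A: The series goes on with a barrier of 26.7 kcal/mol at M06-2X/6-31G(d)//B3LYP-D3(BJ)/def2-SVP in the gas phase, in electronic energy, above the reactant at its lowest located minimum. Then there is a barrier of 25.5 kcal/mol at M06-2X/6-311+G(d,p)//B3LYP-D3(BJ)/def2-SVP in the gas phase, in electronic energy, above the reactant at its lowest located minimum. Last comes a barrier of 25.7 kcal/mol at ωB97X-D/6-311+G(d,p)//B3LYP-D3(BJ)/def2-SVP in the gas phase, in electronic energy, above the reactant at its lowest located minimum.

B: What about the two ends of the path, `CO[C]CC(OC)OC` and `CO/C=C\C(OC)OC`, taken in the same order of levels?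

A: Between those two structures, the computed step has a -47.8 kcal/mol reaction energy at B3LYP-D3(BJ)/def2-SVP in the gas phase, in electronic energy, between the reactant and the product, each at its lowest located minimum. Next comes a -47.0 kcal/mol reaction energy at B3LYP/def2-SVP//B3LYP-D3(BJ)/def2-SVP in the gas phase, in electronic energy, between the reactant and the product, each at its lowest located minimum. After that stands a -46.0 kcal/mol reaction energy at B3LYP/6-31G(d)//B3LYP-D3(BJ)/def2-SVP in the gas phase, in electronic energy, between the reactant and the product, each at its lowest located minimum. The series continues with a -46.9 kcal/mol reaction energy at M06-2X/6-31G(d)//B3LYP-D3(BJ)/def2-SVP in the gas phase, in electronic energy, between the reactant and the product, each at its lowest located minimum. Then there is a -46.0 kcal/mol reaction energy at M06-2X/6-311+G(d,p)//B3LYP-D3(BJ)/def2-SVP in the gas phase, in electronic energy, between the reactant and the product, each at its lowest located minimum. The last entry in the series is a -45.5 kcal/mol reaction energy at ωB97X-D/6-311+G(d,p)//B3LYP-D3(BJ)/def2-SVP in the gas phase, in electronic energy, between the reactant and the product, each at its lowest located minimum.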